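In `[BH3-:3][NH3+:9].c1ccc([C:1](C2CC2)=[O:6])nc1>>[BH2:3][NH2:9].c1ccc([C@H:1](C2CC2)[OH:6])nc1`, the carbonyl carbon C1 of the ketone carries a three-membered cyclopropyl ring and a six-membered pyridine ring, the latter joined through the ring carbon next to the ring nitrogen; O6 is the carbonyl oxygen. As drawn, from left to right, this step is a transfer of two hydrogens from an amine borane to a carbonyl group. The amine borane consists of B3, N9 and their hydrogens: B3 carries three hydrogens, H3 among them, with a formal negative charge, and N9 carries three hydrogens, H9 among them, with a formal positive charge. The hydrogen on nitrogen goes to oxygen: H9-N9 breaks and H9-O6 forms. The hydrogen on boron goes to carbon: B3-H3 breaks and H3-C1 forms. C1-O6 drops to a single bond. In the alcohol, C1 is now a stereocentre, drawn in one configuration. The other product, the aminoborane, has two hydrogens on each of B3 and N9 and formal charges on neither. Gas phase, electronic energies, barriers from the separated molecules; the geometries come from B3LYP-D3(BJ)/def2-SVP. This step's barrier is 9.4 kcal/mol at B3LYP/def2-SVP and 3.2 kcal/mol at B3LYP-D3(BJ)/def2-SVP: it moves by -6.2 kcal/mol. Over 53 steps of the class, computed alike, that change has a median of -5.6 kcal/mol; its middle eight tenths run from -6.5 kcal/mol to -4.8 kcal/mol: this step lies inside that span. The barrier at B3LYP-D3(BJ)/def2-SVP of a next step computed alike is estimated by its barrier at B3LYP/def2-SVP with the class's median added, give or take 0.9 kcal/mol: the sum lay that near in eight of ten or more of the steps counted. This step's own barriers, 9.4 kcal/mol at B3LYP/def2-SVP and 3.2 kcal/mol at B3LYP-D3(BJ)/def2-SVP, differ by 6.2 kcal/mol; once the median is added the distance is 0.6 kcal/mol (the sum: 3.8 kcal/mol): within the allowance. This step is one of the 53 steps counted.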